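The bonds to be made and broken can be read from `C[O:6][C:5][O:9]C.COC[C:1](C(=O)OC)=[CH2:7]>>COC[C@@:1]1(C(=O)OC)[C@:5]([O:6]C)([O:9]C)[CH2:7]1`. C5-C7 forms, C5-C1 forms, C7-C1 drops to a single bond, and no bond breaks. C5 is the carbene carbon: it has two bonds, one to O6 and one to O9, and each of these oxygens also carries a methyl group. Carbon brings four valence electrons, two of them go into those bonds, and two nonbonding electrons stay on C5. The other partner is an alkene with a methylene end, C7, and a disubstituted end, C1. C1 bears the methoxymethyl group and joins the double bond directly to the carbonyl carbon of the ester group. The two ends of the double bond are unlike, so C5-C7 and C5-C1 are two distinct bonds. Now the electrons can be counted. One pair comes from the double bond between C1 and C7, the other from the nonbonding electrons on C5, and these two pairs make up the two new bonds. C5 thus passes from two neighbours to four: O6, O9, C1 and C7. C1 and C7 each pass from three neighbours to four. No hydrogen moves and no group leaves, so every atom of both partners ends up in the one product. The drawn product is a cyclopropane: a three-membered ring of carbon atoms with two methoxy groups on one ring carbon, the ester and methoxymethyl groups on a second, and an unsubstituted methylene as the third. The reaction as drawn is one step with one saddle point. How high is the barrier of this step, and how far does it differ from one setting to another? Each number in a solvent rests on single points at the gas-phase geometries, in electronic energy at B3LYP-D3(BJ)/def2-SVP, and is set against the gas phase; the barrier is counted from the complex of the two partners; up to 0.5 kcal/mol counts as about the same. For this addition to the double bond the calculation finds a barrier of 5.3 kcal/mol in the gas phase. O6 and O9 stay on C5 throughout the drawn change. In the conductor-like model acetonitrile raises the barrier by 1.9 kcal/mol and toluene raises it by 1.0 kcal/mol. In SMD acetonitrile raises the barrier by 1.6 kcal/mol and toluene lowers it by 0.2 kcal/mol: the second counts as about the same as in the gas phase. The ester group and the methoxymethyl group both stand on C1, and C7 bears its two hydrogens. For toluene SMD leaves the barrier 1.2 kcal/mol below the conductor-like model's, the larger of the two gaps between the models. The charges are IAO charges. The labelled atoms are the carbene carbon C5, its two oxygens O6 and O9, and the alkene carbons C1 and C7; the bonds that change at them are C5-C7 and C5-C1, which form, C7-C1, which drops to a single bond, and O6-C5 and C5-O9, drawn single on both sides. At the transition state the labelled atoms bear 0.16 e more charge, signs aside, than at the reactant end of the path. In every 100 steps computed alike whose labelled atoms bear over 0.10 e more charge, signs aside, at the transition state, acetonitrile in the conductor-like model lowers the barrier in 62, raises it in 17 and leaves it about the same in 21: this step belongs to the 17 with the higher barrier; in SMD acetonitrile raises this step's barrier.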